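`[CH:9]#[N+:3][CH2-:5].N#CC[N:1]=[CH2:8]>>N#CC[N:1]1[CH2:5][N:3]=[CH:9][CH2:8]1`

`[CH:9]#[N+:3][CH2-:5].FC(F)(F)[N:1]=[CH2:8]>>FC(F)(F)[N:1]1[CH2:5][N:3]=[CH:9][CH2:8]1`

The two reactions shown share their class: either one, taken from left to right as drawn, is a 1,3-dipolar cycloaddition of a nitrile ylide to an imine.

The single change between the two reactions is one group: cyanomethyl in the cyanomethyl member, trifluoromethyl in the trifluoromethyl member. On the left-hand side of each reaction stand two molecules: the nitrile ylide, a chain of C9, N3 and C5 with a formal positive charge on N3 and a formal negative charge on C5, and an imine with a double bond between N1 and C8. On the right-hand side stands one molecule, an uncharged five-membered ring of N1, C5, N3, C9 and C8. Two bonds form: C9-C8 and C5-N1. C8-N1 drops to a single bond, and the carbon-nitrogen triple bond of the ylide is gone, with a carbon-nitrogen double bond in the ring in its place. The varied group sits directly on N1, an atom whose bonds change: on the imine nitrogen on the left, on the ring nitrogen on the right.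

A difference of 1.0 kcal/mol or less is too close to call; above that, the lower reaction energy is the more negative or less positive one; neither the kind of energy nor the level changes: each number is an electronic reaction energy at B3LYP-D3(BJ)/def2-SVP; one definition serves both members: right-hand side less left-hand side, taken between the separate, relaxed molecules of the two sides; the structures of reactants and products were optimised once, in the gas phase, and both media use them.

In the gas phase, -64.2 kcal/mol is computed as the reaction energy of the cyanomethyl member, -68.9 kcal/mol as that of the trifluoromethyl member; the two differ by 4.7 kcal/mol, with the trifluoromethyl member the lower.

For the reaction energy in a conductor-like polarizable continuum model of toluene the calculation returns -63.8 kcal/mol for the cyanomethyl member and -68.0 kcal/mol for the trifluoromethyl member; the difference comes to 4.2 kcal/mol, and the lower value belongs to the trifluoromethyl member.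

Subtracting the cyanomethyl member's reaction energy from the trifluoromethyl member's gives the energy of a formal exchange: the trifluoromethyl member's reaction forwards, the cyanomethyl member's backwards.

From the gas phase to the conductor-like model of toluene, +0.4 kcal/mol is the shift of the cyanomethyl member's reaction energy and +0.9 kcal/mol that of the trifluoromethyl member's; that takes the difference from -4.7 kcal/mol to -4.2 kcal/mol: a change of 0.5 kcal/mol.

In this class, where 41 pairs of 41 reactions are counted, this change of medium shifts a reaction energy by 0.9 kcal/mol and the difference within a pair by 0.2 kcal/mol, median sizes; in eight pairs out of ten the difference changes by at most 0.3 kcal/mol; for the 35 pairs that can be ranked in the gas phase, the ranking in the conductor-like model of toluene is the same in 35, reversed in none and too close to call in none; that count includes this pair.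

Given a further pair from this class, no correction is applied: the difference in the gas phase is taken over in the conductor-like model of toluene, and eight times out of ten that misses by 0.3 kcal/mol or less; of the 35 ranked pairs the ranking survives in 35; single reaction energies are shifted at least twice as much, 0.9 kcal/mol against 0.2 kcal/mol in the median; the counts compare one setting with the other and give no verdict on the continuum model.

Held against that rule, this pair's difference changes by 0.5 kcal/mol, outside the rule's 0.3 kcal/mol; the trifluoromethyl member stays the lower member, in the gas phase and in the conductor-like model of toluene.

How often such an estimate holds was counted on some computed cases of the class; for further cases it may hold less often.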